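`C[N+:8]([C-:4](c1ccccc1F)[CH:1]=[CH2:9])=[CH2:7]>>C[N:8]1[C:4](c2ccccc2F)=[CH:1][CH2:9][CH2:7]1`

`C[C-:4]([CH:1]=[CH2:9])[N+:8](C)=[CH2:7]>>C[C:4]1=[CH:1][CH2:9][CH2:7][N:8]1C`

The pair shown is made of two reactions of a single class: from left to right as drawn, a 1,5-electrocyclisation of a C-vinyl azomethine ylide each time.

The 2-fluorophenyl member and the methyl member share one skeleton. The left-hand side of each is an open chain running C7, N8, C4, C1, C9, with a methyl group on N8. N8 carries the formal positive charge and a double bond to the methylene end, C7. C4 carries the formal negative charge, and C1 and C9 make up the vinyl end, joined by a double bond. The right-hand side of each is a neutral five-membered ring with one nitrogen in it. The new bond is C7-C9, which joins the two ends of the chain and closes the ring. N8-C7 drops to a single bond. C1-C9 drops to a single bond as well. C4-C1 rises to a double bond. The one group that changes is the one on C4: a 2-fluorophenyl group in the 2-fluorophenyl member, a methyl group in the methyl member. On both sides of each reaction it stands directly on C4, an atom whose bond to C1 changes. The ends of the new bond, C7 and C9, lie further off from it.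

Lower means more negative or less positive, and a lower member is named only where the two differ by more than 1.0 kcal/mol; right-hand side less left-hand side, taken between the reactant and the product, each at its lowest located minimum: that is either member's reaction energy; neither kind of energy has structures of its own: structures and harmonic frequencies are those of B3LYP-D3(BJ)/def2-SVP; the four reaction energies are computed at B3LYP-D3(BJ)/def2-SVP for the gas phase; each free energy is that of ideal gases at 1 atm and 298.15 K.

The reaction energies in electronic energy are -36.6 kcal/mol (the 2-fluorophenyl member) and -38.2 kcal/mol (the methyl member); the methyl member's reaction energy is the lower of the two, by 1.6 kcal/mol.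

In free energy the 2-fluorophenyl member shows a reaction energy of -34.1 kcal/mol, the methyl member one of -35.3 kcal/mol; the methyl member's reaction energy is the lower of the two, by 1.2 kcal/mol.

Subtracting the 2-fluorophenyl member's reaction energy from the methyl member's gives the energy of a formal exchange: the methyl member's reaction forwards, the 2-fluorophenyl member's backwards.

Between electronic energy and free energy the shifts in reaction energy are +2.5 kcal/mol for the 2-fluorophenyl member, +2.9 kcal/mol for the methyl member; the difference between the two changes by 0.4 kcal/mol, from -1.6 kcal/mol to -1.2 kcal/mol.

For this class the count runs over 122 pairs, which draw on 78 reactions: signs aside, the median is 2.7 kcal/mol for a reaction energy's shift and 0.3 kcal/mol for a difference's change, and 0.9 kcal/mol bounds the change in eight pairs out of ten; ranking is possible in electronic energy for 107 pairs: in free energy the ranking comes out the same in 100, opposite in none, too close to call in 7; this pair was itself counted.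

If a further pair from the class is to be judged, carry the difference in electronic energy over unchanged; eight times out of ten the difference in free energy lies within 0.9 kcal/mol of that; of the 107 ranked pairs the ranking survives in 100; the 0.3 kcal/mol of a difference compares with 2.7 kcal/mol for a reaction energy on its own: at least double; what is measured is the change of the kind of energy, not the error of the harmonic treatment.

In this pair the difference changes by 0.4 kcal/mol, within the rule's 0.9 kcal/mol; the methyl member stays the lower member, in electronic energy and in free energy.

How often such an estimate holds was counted on some computed cases of the class; for further cases it may hold less often.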